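The propanoyl member: `CCC(=O)[C@@H:2]([CH:3]=[CH2:6])[O:8][C:5](C)=[CH2:4]>>CCC(=O)/[CH:2]=[CH:3]\[CH2:6][CH2:4][C:5](C)=[O:8]`

The carbamoyl member: `C[C:5]([O:8][C@@H:2](C(N)=O)[CH:3]=[CH2:6])=[CH2:4]>>C[C:5](=[O:8])[CH2:4][CH2:6]/[CH:3]=[CH:2]\C(N)=O`

As drawn, from left to right, either reaction is a Claisen-type [3,3]-sigmatropic rearrangement of an allyl vinyl or allyl aryl ether, sulfide or amine.

One group is changed between the two structures: C2 carries a propanoyl group in the propanoyl member and a carbamoyl group in the carbamoyl member. The rest of each reactant is the same open-chain ether. O8 links C2 to C5. C2 also bears one hydrogen and a vinyl group made of C3 and the methylene end C6. C5 bears a methyl group and a double bond to the methylene end C4. Read in order, C4, C5, O8, C2, C3 and C6 make a chain of six atoms with a double bond at each end.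

In both reactions the C4-C6 bond forms and the O8-C2 bond breaks. C5-O8 rises to a double bond and C2-C3 rises to a double bond, while C4-C5 and C3-C6 each drop to a single bond. The changed group therefore sits directly on a reacting atom, C2, which loses its bond to O8. The group's own atoms gain or lose no bond.

Each product is an open chain with a methyl ketone at C5, joined through C4 and C6 to C3. The C2-C3 double bond is drawn cis. On C2, the propanoyl product carries its second ketone group and the carbamoyl product carries a primary amide.

Both levels are asked on one set of geometries, optimised at B3LYP-D3(BJ)/def2-SVP; the numbers compared are electronic energies in the gas phase; the zero of both barriers is the reactant at its lowest located minimum; no lower barrier is named where the two lie within 1.0 kcal/mol.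

At B3LYP-D3(BJ)/def2-SVP the calculation gives 23.8 kcal/mol for the propanoyl member and 25.4 kcal/mol for the carbamoyl member; between the two lies a gap of 1.6 kcal/mol, the propanoyl member being the lower.

At ωB97M-V/def2-TZVP one finds a barrier of 31.9 kcal/mol for the propanoyl member and of 32.6 kcal/mol for the carbamoyl member; with 0.7 kcal/mol between the two, the barriers are too close to call.

With the change of level the propanoyl member's barrier moves by +8.1 kcal/mol and the carbamoyl member's by +7.2 kcal/mol; the carbamoyl member's barrier less the propanoyl member's makes a gap of +1.6 kcal/mol before the change and of +0.7 kcal/mol after, a move of 0.9 kcal/mol.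

With 1,459 pairs of 1,490 reactions of this class counted, a single barrier moves by a median of 6.2 kcal/mol, the gap of a pair by a median of 0.5 kcal/mol, signs left aside; eight of ten gaps keep within 1.1 kcal/mol; among the 841 pairs with a called gap at B3LYP-D3(BJ)/def2-SVP the order is the same at ωB97M-V/def2-TZVP for 701, the other way round for 2 and too close to call for 138; the count holds this pair too.

Should a further pair of this class come up, the gap at ωB97M-V/def2-TZVP is usually found within 1.1 kcal/mol of the gap at B3LYP-D3(BJ)/def2-SVP; the barriers themselves move at least twice as far: 6.2 kcal/mol in the median against 0.5 kcal/mol; these numbers are on the change of level alone, not on how true either level is.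

Here the gap moves by 0.9 kcal/mol and so lies within the 1.1 kcal/mol that eight of ten keep; the pair's order, called at B3LYP-D3(BJ)/def2-SVP, comes too close to call at ωB97M-V/def2-TZVP.

How often such an estimate holds was counted on some computed cases of the class; for further cases it may hold less often.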